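`F[C@@H:6]([CH2:3][CH:7]=[CH2:1])[CH:5]=[CH2:2]>>F/[CH:6]=[CH:5]\[CH2:2][CH2:1][CH:7]=[CH2:3]`

`O[C@@H:6]([CH2:3][CH:7]=[CH2:1])[CH:5]=[CH2:2]>>O/[CH:6]=[CH:5]\[CH2:2][CH2:1][CH:7]=[CH2:3]`

The two reactions shown share their class: either one, taken from left to right as drawn, is a Cope rearrangement.

One group separates the two structures: C6 carries fluorine in the fluoro member and a hydroxy group in the hydroxy member. On the left-hand side of both stands an open chain of six carbons, with a C1-C7 double bond at one end, a C5-C2 double bond at the other, and the saturated carbons C3 and C6 between them. The right-hand side is also an open chain of six carbons, running C6, C5, C2, C1, C7, C3. It has a new C1-C2 single bond and double bonds at C6-C5 and C7-C3. The C3-C6 bond is gone, and C1-C7 and C5-C2 are single bonds. The changed group stands directly on C6, an atom whose bonds change, on each side: on the left-hand side C6 is bonded to C3 and C5, and on the right-hand side it is the end of the chain.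

Structures are not part of the comparison: reactants and products are the gas-phase ones in both media; reaction energies are ranked with their signs, the more negative being the lower, and not ranked at 1.0 kcal/mol or less apart; neither the kind of energy nor the level changes: each number is an electronic reaction energy at B3LYP-D3(BJ)/def2-SVP; a reaction energy is, for both members, the difference between the reactant and the product, each at its lowest located minimum, left-hand side subtracted from right-hand side.

Taken in the gas phase, the reaction energy is 0.0 kcal/mol in the fluoro member's case and -6.3 kcal/mol in the hydroxy member's; the difference comes to 6.3 kcal/mol, and the lower value belongs to the hydroxy member.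

In a conductor-like polarizable continuum model of toluene the reaction energy of the fluoro member is 0.5 kcal/mol and that of the hydroxy member -5.4 kcal/mol; the difference comes to 5.9 kcal/mol, and the lower value belongs to the hydroxy member.

On paper, the hydroxy member's reaction forwards and the fluoro member's backwards add up to an exchange, whose energy is the hydroxy member's reaction energy less the fluoro member's.

Putting the conductor-like model of toluene in place of the gas phase shifts the fluoro member's reaction energy by +0.5 kcal/mol and the hydroxy member's by +0.9 kcal/mol; the difference was -6.3 kcal/mol and becomes -5.9 kcal/mol: a change of 0.4 kcal/mol.

For 218 pairs from 172 reactions of the class, by size, reaction energies shift by 0.1 kcal/mol in the median and differences change by 0.2 kcal/mol; eight in ten differences change by no more than 0.4 kcal/mol; 157 pairs can be ranked in the gas phase, and in the conductor-like model of toluene the ranking is unchanged in 153, reversed in none and lost, as too close, in 4; that count includes this pair.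

If a further pair from the class is to be judged, no correction is applied: the difference in the gas phase is taken over in the conductor-like model of toluene, and eight times out of ten that misses by 0.4 kcal/mol or less; in 153 of the 157 ranked pairs the lower member stays the same; here the difference is no steadier than a single reaction energy, whose median shift is 0.1 kcal/mol against 0.2 kcal/mol; whether the continuum model is right in itself, these counts do not say.

In this pair the difference changes by 0.4 kcal/mol, within the rule's 0.4 kcal/mol; and the hydroxy member keeps the lower reaction energy from the gas phase to the conductor-like model of toluene.

How often such an estimate holds was counted on some computed cases of the class; for further cases it may hold less often.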